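Which bonds have to be made and broken in `CC(C)[C:7](=[CH2:6])[N-:4][N+:9]#[C:1]c1ccccc1>>CC(C)[C:7]1=[N:4][N:9]=[C:1](c2ccccc2)[CH2:6]1`, and how high is the barrier of this step?

As drawn, from left to right, this step is a 1,5-electrocyclisation of an N-vinyl nitrile imine.

The one bond to be made is C1-C6, and no bond has to be broken outright; every other change is a change of bond order. The reactant `[CH2:6]=[C:7]([N-:4][N+:9]#[C:1]c1ccccc1)C(C)C` holds an open chain of five atoms in a row: C6, C7, N4, N9 and C1. Three of these atoms are carbon and two are nitrogen. C6 is a methylene end bearing two hydrogens, and a double bond joins it to C7. C7 carries the isopropyl group, and its third neighbour is N4. N4 bears the formal negative charge and has two neighbours, C7 and N9. N9 bears the formal positive charge, and a triple bond joins it to C1. C1 has two neighbours, N9 and a carbon of the phenyl group. The ends of the chain are therefore C6 and C1, and the new bond joins these two ends.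

C1-C6 forms between the methylene end and the carbon that bears the phenyl group. C7-C6 drops to a single bond. N4-C7 rises to a double bond. C1-N9 drops from a triple to a double bond. N4-N9 is drawn as a single bond on both sides of the arrow. The bonds within the isopropyl group and the phenyl group stay as drawn.

What is new in the product `CC(C)[C:7]1=[N:4][N:9]=[C:1](c2ccccc2)[CH2:6]1` is a five-membered ring with two adjacent nitrogens and no formal charges, in which the methylene group C6 now stands between C1, with its phenyl group, and C7, with its isopropyl group.

In this class one molecule passes through the saddle point; level, geometries and harmonic frequencies: B3LYP-D3(BJ)/def2-SVP; an ideal gas, 298.15 K, 1 atm; barriers count from the reactant at its lowest located minimum.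

Added here are the changes in zero-point energy and thermal enthalpy and the entropy term, which is minus the temperature times the change in entropy.

17.2 kcal/mol in electronic energy, 17.8 kcal/mol in free energy: a correction of +0.6 kcal/mol.

By itself the entropy term is +1.8 kcal/mol: on one molecule's way to the saddle point, translation and nearly all rotation stay as they were.

In the 99 reactions counted for this class the median correction is +0.7 kcal/mol, four in five from -0.1 kcal/mol to +1.2 kcal/mol; here it lies inside that range.

A margin of 0.8 kcal/mol around the electronic barrier plus 0.7 kcal/mol took in at least four in five of these reactions: keep it for a further reaction.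

17.2 kcal/mol plus 0.7 kcal/mol makes 17.9 kcal/mol; computed: 17.8 kcal/mol; the gap, 0.1 kcal/mol, lies inside the margin.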